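Which bonds change in this step, and what sits at the atoms that react?

Here is the reaction as drawn: `Fc1cc(F)cc([CH2:3][OH:6])c1.C/[CH:5]=[N:7]/C>>Fc1cc(F)cc([CH:3]=[O:6])c1.C[CH2:5][NH:7]C`. As drawn, from left to right, this step is an uncatalysed transfer of two hydrogens from an alcohol to an imine.

Start with the alcohol. C3 carries O6, a benzene ring and two hydrogens, one of them H3, and O6 carries H6. The ring has two fluorines, each meta to the ring carbon that bears C3. Now turn to the imine. C5 carries a methyl group and one hydrogen and is double-bonded to N7, and N7 carries a methyl group of its own.

H3 passes from C3 to C5: H3-C3 breaks and H3-C5 forms. H6 passes from O6 to N7: O6-H6 breaks and H6-N7 forms. C3-O6 rises to a double bond, giving the aldehyde `[O:6]=[CH:3]c1cc(F)cc(F)c1`, in which C3 carries one hydrogen. C5-N7 drops to a single bond, giving the amine `C[CH2:5][NH:7]C`, in which C5 carries two hydrogens and its methyl group, and N7 carries the former H6, its methyl group and C5.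

Every barrier is taken from the separated molecules; the barriers told here are electronic energies, all at B3LYP-D3(BJ)/def2-SVP; every structure stays as optimised in the gas phase; a solvent model changes the energy alone. The barrier of this step is 16.0 kcal/mol in the gas phase, 16.7 kcal/mol in a conductor-like polarizable continuum model of toluene: the change of medium shifts the barrier by +0.7 kcal/mol. Across the 167 steps counted in this class, the median shift of the barrier is +0.8 kcal/mol; eight of ten lie between +0.4 kcal/mol and +1.1 kcal/mol; this step, itself counted, lies within that span. If a further step of this class is in question, to get the barrier in the conductor-like model of toluene, add 0.8 kcal/mol to the one in the gas phase, the margin being 0.4 kcal/mol (so far does the span reach from its median); such a margin leaves the continuum model's own error aside. This step's barrier by the rule is 16.0 kcal/mol plus 0.8 kcal/mol, which is 16.8 kcal/mol, and the calculation in the conductor-like model of toluene has 16.7 kcal/mol, and that leaves 0.1 kcal/mol, inside the margin; without the 0.8 kcal/mol of the rule the gap is 0.7 kcal/mol. B3LYP-D3(BJ)/def2-SVP puts this step's gas-phase barrier too low: on the same geometries ωB97M-V/def2-TZVP gives 26.3 kcal/mol.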